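How far along its path does the saddle point of this step lie, and where does that place the step among others of its class?

The answer starts from the groups on the reacting atoms as drawn in `[OH+]=C([CH:9]=[CH2:5])/[C:8](Cl)=[CH:7]/C(F)(F)F>>OC1=[C:8](Cl)[C@H:7](C(F)(F)F)[CH2:5][CH+:9]1`. C7 carries a trifluoromethyl group and one hydrogen. C8, its double-bond partner, carries a chlorine atom and is joined to the carbonyl carbon. C9 carries one hydrogen and is joined to that same carbonyl carbon from the other side. C5 is a methylene end with two hydrogens, and in the reactant it is bonded to C9 alone. The carbonyl oxygen bears a hydrogen and the formal positive charge. The reactant is thus a protonated ketone with two alkene arms, one a plain vinyl arm and the other substituted at both of its carbons. The step drawn here, read from left to right, is a Nazarov cyclisation.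

Now the labelled atoms can be followed from left to right. The chain runs from C5 through C9, the carbonyl carbon and C8 to C7, so a bond between its two ends closes a ring. One bond forms: C5-C7 is the new bond. C5-C9 drops to a single bond, and C8-C7 drops to a single bond. The product is a five-membered carbocycle. In that product the positive charge is drawn on C9, the oxygen is a neutral hydroxyl group, and the ring double bond runs from the hydroxyl-bearing carbon to C8. The hydrogen on C9 and the two on C5 stay on their carbons, and the trifluoromethyl group and the chlorine atom stay on C7 and C8. C5 is now a ring methylene between C7 and C9. C7 has four different neighbours as drawn: its hydrogen, the trifluoromethyl group, C8 and C5. The product is drawn with a defined configuration at that atom. The trifluoromethyl group therefore stands on an atom of the new bond, and the chlorine atom stands on the ring carbon next to it.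

A bond's progress is the share made of its change in Wiberg bond order from end to end of the path; the energies, electronic, in the gas phase, at B3LYP-D3(BJ)/def2-SVP, count from the minimum at the reactant end of the path. This step's barrier is 12.0 kcal/mol and its reaction energy -19.3 kcal/mol. At the saddle point C5-C7 measures 2.24 Å (bond order 0.36). 34%: so far the forming bond has come at the saddle point; over 134 steps of the class, computed alike, the median is 40%, and the middle eight tenths run from 33% to 50%: this step lies at the lower edge of that span, within a point of its end. Halved at the median of their reaction energies, -5.8 kcal/mol, these steps show a median of 36% at the saddle points of the half with the lower reaction energies and of 46% in the other half: in this class the bonds have come less far at the saddle points of the steps with the lower reaction energies; this step is of the half with the lower reaction energies. Beside two other classes computed alike, from the most downhill on, each with its median reaction energy and the median of how far the bonds have come at its saddle points: 168 steps of the kind a 1,3-dipolar cycloaddition of a nitrile ylide to an alkene: -61.8 kcal/mol, 23%; 157 steps of the kind a Diels-Alder reaction of a 2-pyrone with an alkyne: -31.9 kcal/mol, 33%; this step's own class, 134 steps: -5.8 kcal/mol, 40%. A next step of this step's class has 10 points to allow for around the class's median: eight of ten or more of its steps keep within that; less far the lower that next step's reaction energy. At the more reliable ωB97M-V/def2-TZVP the median reaction energy for the 1,3-dipolar cycloaddition of a nitrile ylide to an alkene would be about -70 kcal/mol in place of -61.8 kcal/mol.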